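On seeing `C(C1CC[N:5](CC1)C/C=C/c1ccccc1)(=O)Nc1cccc(C(F)(F)F)c1.c1cc(ccc1F)[CH2:9][Br:2]>>O=C(Nc1cccc(C(F)(F)F)c1)[C@H]1CC[N@+:5](C/C=C/c2ccccc2)([CH2:9]c2ccc(F)cc2)CC1.[Br-:2]`, the forecaster thought of charge. It reasoned that two neutral molecules would give a cation and a bromide anion, with only the attraction within the ion pair to stabilize them.

The step is a halide displacement at carbon by a tertiary amine.

What do the drawn structures show? In the reactants, N5 is a member of a six-membered ring and carries the cinnamyl arm, while C9 joins the fluorinated benzene ring to bromine. N5-C9 forms and C9-Br2 breaks. In the product, N5 bears four carbons and a positive formal charge.

How high should the barrier be? The forecaster reasoned that the benzylic position would help, because the ring could overlap with the partly empty orbital at C9. Bromide should also help as a good leaving group. The forecaster judged the amine a reasonably strong nucleophile. Its three carbon substituents should oppose the approach to some degree. The large, polarizable substrate should stabilize the developing charges. The forecaster reasoned that joining two molecules would cost translational and rotational entropy and would add to the electronic barrier.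

How long should the two bonds be at the saddle point? The forecaster expected the charge separation to stretch C9-Br2 beyond its normal length. It reasoned that N5-C9 would stay clearly longer than a finished bond, owing to the benzylic centre and the substituents on nitrogen.

Behind the geometries and energies stands OrbMol v2, a neural network potential. Barriers start from the isolated molecules, in gas-phase free energy (Grimme's treatment of low modes, 298 K, 1 atm), save where noted.

How large is the barrier? The computation finds a 36.6 kcal/mol barrier. The blind forecast of 27.0 kcal/mol for the barrier lay 9.6 kcal/mol too low. The path was traced from one initial conformer.

What do the two changing bonds look like at the saddle point? Charges and Wiberg bond orders come from GFN2-xTB. The optimised structure has N5-C9 with a bond order of 0.35 in the transition state and C9-Br2 with a bond order of 0.44.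

And the carbon-bromine bond in terms of length? The reactant side has a C9-Br2 separation of 1.96 Å at the reactant end, and the saddle point has C9-Br2 measuring 2.61 Å in the transition state. The guess of 2.50 Å for C9-Br2 proved 0.11 Å too short.

What of the new carbon-nitrogen bond? The product side has N5-C9 of length 1.54 Å in the path's last minimum, and the saddle point has an N5-C9 distance of 2.02 Å at the transition state. The forecast of 2.10 Å for N5-C9 lay 0.08 Å too long. The potential mimics ωB97M-V/def2-TZVPD.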